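Start with the groups on the reacting atoms in `[CH:2]#[N+:8][O-:5].CS(=O)(=O)/[N:7]=[CH:6]/C>>CS(=O)(=O)[N:7]1[CH:2]=[N:8][O:5][C@@H:6]1C`. C2 carries a single hydrogen and has a triple bond to N8, which bears the formal plus charge; O5, on N8, bears the formal minus charge. In the partner, N7 carries the methanesulfonyl group and has a double bond to C6, and C6 carries a methyl group and a hydrogen. As drawn, from left to right, this step is a 1,3-dipolar cycloaddition of a nitrile oxide to an imine. C2-N7 and O5-C6 are the two new bonds, C2-N8 drops to a double bond, and N7-C6 drops to a single bond. The product is a five-membered ring that keeps the sulfonyl group and the methyl group as substituents.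

Anyone planning this reaction wants one figure for the barrier. How high is it, and which figure is meant? What happens to it when the kind of energy changes, when the method changes, and when the bare molecules get a surrounding medium?

For the numbers, the level is ωB97M-V/def2-TZVP//B3LYP-D3(BJ)/def2-SVP in the gas phase and the energies are given in electronic energy, unless something else is named; a barrier is counted from the separated molecules. On that footing the calculation finds a barrier of 11.7 kcal/mol in electronic energy above the separated molecules at ωB97M-V/def2-TZVP//B3LYP-D3(BJ)/def2-SVP in the gas phase. Zero-point energy comes next, with a barrier of 13.4 kcal/mol in electronic energy with zero-point energy above the separated molecules at ωB97M-V/def2-TZVP//B3LYP-D3(BJ)/def2-SVP in the gas phase. Enthalpy is the following stop, at a barrier of 12.2 kcal/mol in enthalpy above the separated molecules at ωB97M-V/def2-TZVP//B3LYP-D3(BJ)/def2-SVP in the gas phase.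

The barrier that enters a rate expression is the one that counts the thermal motion of the molecules at a given temperature along with the energy of the saddle point. The harmonic treatment gives a barrier of 24.8 kcal/mol in free energy (harmonic, 1 atm) above the separated molecules at ωB97M-V/def2-TZVP//B3LYP-D3(BJ)/def2-SVP in the gas phase. With the low modes handled differently, the figure is a barrier of 25.2 kcal/mol in free energy (low modes after Grimme, 1 atm) above the separated molecules at ωB97M-V/def2-TZVP//B3LYP-D3(BJ)/def2-SVP in the gas phase. The standard state is the final switch, and the harmonic treatment then gives a barrier of 23.0 kcal/mol in free energy (harmonic, 1 M) above the separated molecules at ωB97M-V/def2-TZVP//B3LYP-D3(BJ)/def2-SVP in the gas phase. The Grimme treatment on that same standard state gives a barrier of 23.3 kcal/mol in free energy (low modes after Grimme, 1 M) above the separated molecules at ωB97M-V/def2-TZVP//B3LYP-D3(BJ)/def2-SVP in the gas phase.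

Now hold the structures fixed and change the method. On the geometries optimised at B3LYP-D3(BJ)/def2-SVP, the saddle point's and those of the minima on both sides, the barrier in electronic energy above the separated molecules in the gas phase comes to 7.0 kcal/mol at B3LYP-D3(BJ)/def2-SVP, 11.2 kcal/mol at B3LYP-D3(BJ)/def2-TZVP, 7.1 kcal/mol at PBE0-D3(BJ)/def2-SVP, 10.8 kcal/mol at ωB97X-D/def2-SVP and 11.7 kcal/mol at ωB97M-V/def2-TZVP. Taking the method of the geometries as the reference, in electronic energy in the gas phase, the change from B3LYP-D3(BJ)/def2-SVP to B3LYP-D3(BJ)/def2-TZVP//B3LYP-D3(BJ)/def2-SVP raises the barrier, counted from the separated molecules, by 4.2 kcal/mol. Next, in electronic energy in the gas phase, the change from B3LYP-D3(BJ)/def2-SVP to ωB97X-D/def2-SVP//B3LYP-D3(BJ)/def2-SVP raises the barrier, counted from the separated molecules, by 3.8 kcal/mol. The remaining comparison is this one: in electronic energy in the gas phase, the change from B3LYP-D3(BJ)/def2-SVP to PBE0-D3(BJ)/def2-SVP//B3LYP-D3(BJ)/def2-SVP moves the barrier, counted from the separated molecules, by 0.1 kcal/mol, which counts as about the same.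

The surrounding medium comes at the end, with two models for each of two solvents. Going from the gas phase to a conductor-like polarizable continuum model of acetonitrile at B3LYP-D3(BJ)/def2-SVP, in electronic energy, raises the barrier, counted from the separated molecules, by 3.9 kcal/mol. The second model of that solvent is the next case, and going from the gas phase to the SMD (solvation model based on density) continuum model of acetonitrile at B3LYP-D3(BJ)/def2-SVP, in electronic energy, raises the barrier, counted from the separated molecules, by 2.9 kcal/mol. Turning to the other solvent, going from the gas phase to a conductor-like polarizable continuum model of toluene at B3LYP-D3(BJ)/def2-SVP, in electronic energy, raises the barrier, counted from the separated molecules, by 2.1 kcal/mol. With its second model, going from the gas phase to the SMD (solvation model based on density) continuum model of toluene at B3LYP-D3(BJ)/def2-SVP, in electronic energy, raises the barrier, counted from the separated molecules, by 1.8 kcal/mol.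

Where does the step lead? The step has a reaction energy of -34.1 kcal/mol in electronic energy between the minima at the two ends of the path at ωB97M-V/def2-TZVP//B3LYP-D3(BJ)/def2-SVP in the gas phase. The path also has a reaction energy of -26.6 kcal/mol in electronic energy between the minima at the two ends of the path at B3LYP-D3(BJ)/def2-SVP in the gas phase.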